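Bonds to track, labels as in `c1(ccc(cc1)-n1nnc(c1C)C(=O)N/N=C/c1[c:2]([Cl:4])[nH]nc1-c1ccccc1)[N+]([O-])=O.C1CC[NH:1]C1>>C(/c1c(-c2ccccc2)n[nH][c:2]1[NH+:1]1CCCC1)=N\NC(=O)c1c(n(nn1)-c1ccc(cc1)[N+](=O)[O-])C.[Cl-:4]`: C2-N1 forms and C2-Cl4 breaks. As drawn, the step is an attack by a neutral amine at a heteroaryl carbon that bears chlorine. Reading the drawing: in the substrate C2 is a ring carbon, bonded to Cl4, to a ring nitrogen that carries hydrogen and to the ring carbon with the side chain. In the pyrrolidine, N1 carries H1 and two ring carbons. On the product side H1 stands on N1 as drawn, N1 bears a formal positive charge, and Cl4 appears as chloride with its negative charge. The phenyl group and the nitro group are drawn the same on both sides.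

What I want pinned down: how high is this saddle point, in which kind of energy, and what zero is it counted from? One saddle point can carry several correct numbers, and I need to keep them apart when I come back to this.

Convention for these notes: the zero is the separate molecules, with gas-phase electronic energy, except where stated. The neural network potential OrbMol v2 produced geometries and energies. For this step the saddle point stands at a barrier of 17.7 kcal/mol in electronic energy above the isolated molecules. The path was followed from one starting conformer.

Now the kind of energy. The further kind I have for this step is free energy, with low modes treated after Grimme. That treatment counts each vibration as something between a plain oscillator and a free rotor, the softer the vibration the closer to the rotor. Free energy places the saddle point at a barrier of 32.3 kcal/mol in free energy (298 K, 1 atm, Grimme's treatment of low modes) above the separated molecules. The barrier from the separate molecules goes up by 14.6 kcal/mol once free energy replaces electronic energy.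

Then the zero. Two partners offer two of them: the molecules apart, or the pair in contact. The second zero gives a barrier of 24.3 kcal/mol in electronic energy above the two partners' complex. Counting from the complex of the two partners instead of the separate molecules puts 6.6 kcal/mol on the electronic barrier. With free energy the second zero gives a barrier of 25.8 kcal/mol in free energy above the two partners' complex.

Last, where the step leads. The step has a reaction energy of -19.6 kcal/mol in electronic energy from start to end of the path, with the products still together as an ion pair (a count that starts at the reactant complex). The potential was built to copy ωB97M-V/def2-TZVPD. The energy of the saddle point was lowered by three tenths of a kcal/mol, a correction fitted to DFT on similar steps.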